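The forecaster saw the drawn structures and the bonds that change, and it saw no number of the calculation. The reaction as drawn is `c1ccc([CH:4]=[N+:8]=[N-:5])cc1.C/[CH:3]=[CH:9]\C=O>>C[C@H:3]1[C@@H:4](c2ccccc2)[N:8]=[N:5][C@H:9]1C=O`. The step drawn here, read from left to right, is a 1,3-dipolar cycloaddition of a diazo compound to an alkene. Partner A is `[N-:5]=[N+:8]=[CH:4]c1ccccc1`, which bears C4, N5 and N8, and partner B is `C/[CH:3]=[CH:9]\C=O`, which bears C3 and C9.

Read off the drawing, C4 carries the phenyl ring and the diazo group, with N8 in the middle of that group and N5 at its end. C3 carries a methyl group, C9 carries the aldehyde group, and the two are joined by the double bond of the alkene. Two bonds form, C4-C3 and N5-C9, and a five-membered ring closes through C3, C4, N8, N5 and C9. C4-N8 drops to a single bond, and C3-C9 drops to a single bond.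

The forecaster reasoned that C4 would be the nucleophilic end of the diazo unit. It reasoned that the aldehyde group would make C3 the electrophilic site. From this the forecaster concluded that C4-C3 would lead. C4-C3 should be clearly the shorter forming bond at the transition state, and N5-C9 should stay long. The forecaster thought that the methyl group on C3 would dampen that site and push the barrier up. It thought that the phenyl group on the diazo unit would cost a little as well. The forecaster reasoned that a reactive diazo unit and an activated alkene would pull the other way. The forecaster concluded that long forming bonds would mark an early transition state. It guessed one figure for the barrier and one length for each forming bond.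

Now the energy of the climb. The level is ωB97M-V/def2-TZVP//B3LYP-D3(BJ)/def2-SVP in the gas phase, the energies are given in electronic energy and a barrier is counted from the complex of the two partners, unless something else is named. In the calculation, with the saddle point and the minima on both sides kept as optimised at B3LYP-D3(BJ)/def2-SVP, the barrier in electronic energy above the complex of the two partners in the gas phase comes to 14.6 kcal/mol at B3LYP-D3(BJ)/def2-SVP, 15.7 kcal/mol at B3LYP/6-31G(d), 13.4 kcal/mol at PBE0-D3(BJ)/def2-SVP, 18.2 kcal/mol at ωB97X-D/def2-TZVP and 16.6 kcal/mol at ωB97M-V/def2-TZVP. The blind forecast of 14.0 kcal/mol for the barrier in electronic energy above the complex of the two partners at ωB97M-V/def2-TZVP//B3LYP-D3(BJ)/def2-SVP in the gas phase lies 2.6 kcal/mol under the calculated value. Beyond the saddle point, the computed path reaches the ring with a reaction energy of -24.4 kcal/mol at ωB97M-V/def2-TZVP//B3LYP-D3(BJ)/def2-SVP in the gas phase, in electronic energy, between the minima at the two ends of the path. Turning to the frontier orbitals of the two partners, the gap from the HOMO of partner B to the LUMO of partner A at B3LYP-D3(BJ)/def2-SVP, 5.2 eV, is larger than the gap from the HOMO of partner A to the LUMO of partner B at B3LYP-D3(BJ)/def2-SVP, 3.7 eV.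

Next come the lengths of the two new bonds. In the optimised ring, the calculation has C4-C3 measuring 1.56 Å at the product end of the path and N5-C9 measuring 1.49 Å. The saddle point itself has C4-C3 measuring 2.13 Å at the transition state. The forecast of 2.25 Å for C4-C3 is 0.12 Å longer than the calculated value and counts as a hit. Its other forming bond appears as N5-C9 measuring 2.37 Å. The forecast of 2.60 Å for N5-C9 is 0.23 Å longer than the calculated value.

The remaining question is how far the bonds have come on the way to the ring. By bond order is meant the Wiberg bond order in the IAO basis, by charge the IAO charge, at B3LYP-D3(BJ)/def2-SVP. The two forming bonds appear as C4-C3 with a bond order of 0.43 at the transition state and N5-C9 with a bond order of 0.24. The bonds already present in the partners appear as C4-N8 with a bond order of 1.19, C3-C9 with a bond order of 1.42 and N5-N8 with a bond order of 2.33. C4-C3 stands at 44% of its change in bond order, and N5-C9 stands at 24% of its change in bond order. On average the two forming bonds stand at 34% of their change in bond order. Along the path the bonds change in one stage. The blind forecast that the transition state would be early holds: the saddle point is early.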